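The five-membered ring of the diene `C[Si](C)(C)O[C:7]1=[CH:4]C[CH:3]=[CH:6]1` carries a trimethylsilyl ether oxygen on C7, an internal carbon of the diene. C7 is double-bonded to C4 and singly bonded to C6, and C6, which bears a hydrogen, is double-bonded to C3. C4 and C3 are the diene termini, and a methylene group bridges them. The partner `N#C[C:2]#[CH:9]` is a triple bond with a cyano group on C2 and a hydrogen on the terminal carbon C9.

Each diene terminus can bond to either end of the triple bond, and this is the fork. The meta path is drawn as `C[Si](C)(C)O[C:7]1=[CH:4]C[CH:3]=[CH:6]1.N#C[C:2]#[CH:9]>>C[Si](C)(C)O[C:7]1=[CH:6][C@@H:3]2C[C@H:4]1[C:2](C#N)=[CH:9]2`: C4-C2 and C3-C9 form. The para path joins the same atoms the other way round: C4-C9 and C3-C2 form, and the product is `C[Si](C)(C)O[C:7]1=[CH:6][C@H:3]2C[C@@H:4]1[CH:9]=[C:2]2C#N`. On both paths the reacting atoms form a ring of six atoms at the transition state. In both products C7-C6 rises to a double bond, while C4-C7 and C6-C3 each drop to a single bond. The triple bond C2-C9 becomes a double bond in both.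

The forecaster reasoned that the oxygen on C7 would push electron density most strongly onto the adjacent terminus C4. It reasoned that the cyano group would withdraw density most from the remote carbon C9. From these two points one would expect C4 to pair with C9 and C3 with C2. The forecaster judged that the meta path would mismatch the most nucleophilic terminus with the less electrophilic carbon C2. The forecaster expected that the para path would have the lower barrier.

Unless something else is named, barriers are counted from the separated molecules and given in electronic energy, in the gas phase, at ωB97M-V/def2-TZVP//B3LYP-D3(BJ)/def2-SVP. On the barriers of the two paths, the blind forecast that the para path would have the lower barrier does not hold: the barrier in electronic energy above the separated molecules at ωB97M-V/def2-TZVP//B3LYP-D3(BJ)/def2-SVP in the gas phase on the meta path, 15.3 kcal/mol, and that on the para path, 14.7 kcal/mol, are about the same.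

The charges are IAO charges and the bond orders are of Wiberg's kind, in the IAO basis, at B3LYP-D3(BJ)/def2-SVP. How far have the new bonds come at each saddle point? The meta saddle point joins C4 to C2 and C3 to C9: C4-C2 has made 23% of its change in bond order at the meta transition state, and C3-C9 has made 40% of its change in bond order. Of the two new bonds on this path, C3-C9 is further along than C4-C2 at the meta transition state. The para saddle point joins C4 to C9 and C3 to C2: C4-C9 has made 45% of its change in bond order at the para transition state, and C3-C2 has made 14% of its change in bond order. Comparing the pair on this path, at the para transition state, C4-C9 is further along than C3-C2. As to where these saddle points stand along the reaction, the transition state is early in both paths.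

Side by side, the barrier in electronic energy above the separated molecules at ωB97M-V/def2-TZVP//B3LYP-D3(BJ)/def2-SVP in the gas phase of the para path and that of the meta path lie 0.6 kcal/mol apart, which counts as about the same. The para path and the meta path lie too close to name a winner.

The two saddle points can also be compared atom by atom, and the diene termini come next. Here the charge on C4 at the meta transition state, -0.18 e, is more negative than that at the para transition state, -0.15 e, and the charge on C3 at the meta transition state, -0.10 e, and that at the para transition state, -0.09 e, are about the same. On the partner that brings the cyano group, the meta saddle point carries C2 with a charge of -0.10 e at the meta transition state and C9 with a charge of -0.15 e. The para saddle point carries C2 with a charge of -0.14 e at the para transition state and C9 with a charge of -0.15 e.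

For the two products, the reaction energy in electronic energy between the separate, relaxed molecules of the two sides at ωB97M-V/def2-TZVP//B3LYP-D3(BJ)/def2-SVP in the gas phase on the meta path, -41.2 kcal/mol, and that on the para path, -41.3 kcal/mol, are about the same. A final comparison returns to the barriers: the barrier in electronic energy above the separated molecules at B3LYP-D3(BJ)/def2-SVP in the gas phase on the para path, 7.1 kcal/mol, is lower than that on the meta path, 8.5 kcal/mol.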